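The forecaster had before it the drawn structures, the list of bonds that change, and the conditions of the calculation; it had no energy, no distance and no bond order. The reactant `C[C@@H]1[CH:2]=[CH:8][C:3](=[O:1])[O:6]1` is a five-membered lactone. Its ring holds O6, the carbonyl carbon C3, the two alkene carbons C8 and C2, and a carbon that bears a methyl group. In the product `C[C@H]1[O+:6]=[C-:3][C@H:8]2[O:1][C@H:2]21` the former carbonyl oxygen O1 bridges C8 and C2 in a three-membered ring joined to the original one. In the labelled reaction `C[C@H]1[O:6][C:3](=[O:1])[CH:8]=[CH:2]1>>C[C@H]1[O+:6]=[C-:3][C@H:8]2[O:1][C@@H:2]12` O1-C8 forms, O1-C2 forms and C3-O1 breaks. C3 is left with two neighbours, and is drawn with a negative formal charge next to a positively charged O6.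

From this alone, the forecaster reasoned that the bonding given up is strong and that the bonding gained is weak. It thought that a carbonyl double bond and the conjugation of the ester with the alkene would be traded for two epoxide bonds and a divalent carbon. The forecaster judged that O6 could offer this carbon only limited support. It therefore expected a product lying high above the reactant, and it expected a saddle point past the midpoint that would look like the product. On geometry, the forecaster argued that O1 should swing toward C8 because C8 is directly bonded to C3. It pictured O1 as largely detached from C3 at the saddle point, and it expected O1 to stand somewhat beyond epoxide distance from C8. The barrier was guessed from the cost that breaking a carbonyl pi bond and giving up conjugation should carry.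

The calculation locates one saddle point, with a single imaginary frequency of 615i cm-1. Its geometry shows O1-C8 at 1.47 Å and O1-C2 at 1.79 Å and C3-O1 at 1.56 Å at the transition state. For reference, the path begins with a C3-O1 distance of 1.20 Å at the reactant end of the path, and it finishes with an O1-C8 distance of 1.44 Å at the product end of the path and an O1-C2 distance of 1.42 Å. Regarding the course of events, the path runs in two stages through a single transition state, with no minimum between them. Within that course, along the path O1-C8 changes before O1-C2, and along the path O1-C8 changes before C3-O1.

How far has each bond come at the saddle point? On definitions, the charges are IAO charges and the bond orders are of Wiberg's kind, in the IAO basis, at B3LYP-D3(BJ)/def2-SVP. By this count O1-C8 has covered 87% of the way to its product bond order at the transition state, while O1-C2 has covered 59% of the way to its product bond order. For the breaking bond, C3-O1 has covered 59% of the way to its product bond order. The motion across the saddle point is divided accordingly: of the stretching of the three forming and breaking bonds in the imaginary mode, O1-C8 makes up 0%, and of the stretching of the three forming and breaking bonds in the imaginary mode, O1-C2 makes up 51%. The charges describe the carbonyl carbon, with C3 with a charge of 0.50 e at the reactant end of the path and C3 with a charge of 0.02 e at the transition state.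

The energies come next, and what follows is electronic energy at ωB97M-V/def2-TZVP on geometries from B3LYP-D3(BJ)/def2-SVP in the gas phase wherever nothing else is named, with each barrier counted from the minimum at the reactant end of the path. The calculation gives a barrier of 124.8 kcal/mol in electronic energy above the minimum at the reactant end of the path at ωB97M-V/def2-TZVP//B3LYP-D3(BJ)/def2-SVP in the gas phase. It also gives a reaction energy of 86.6 kcal/mol in electronic energy between the minima at the two ends of the path at ωB97M-V/def2-TZVP//B3LYP-D3(BJ)/def2-SVP in the gas phase.

The guesses can now be taken one at a time. On the place of the saddle point along the path, the blind forecast that the transition state would be late holds: the saddle point is late. On the new bond to C8, the blind forecast of 1.60 Å for O1-C8 at the transition state came out 0.13 Å too long, which counts as a hit. On the old carbonyl bond, the forecast of 1.90 Å for C3-O1 came out 0.34 Å too long. On the height of the climb, the blind forecast of 88.0 kcal/mol for the barrier in electronic energy above the minimum at the reactant end of the path at ωB97M-V/def2-TZVP//B3LYP-D3(BJ)/def2-SVP in the gas phase came out 36.8 kcal/mol too low.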